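`O=[N+]([O-])c1cccc([N:3]=[N+:4]=[N-:5])c1.C[C:2]#[C:9]Br`

Two bonds have to be made here, N3-C2 and N5-C9, and as drawn no bond has to be broken outright. Let us put the structures on the board. On one side we have `O=[N+]([O-])c1cccc([N:3]=[N+:4]=[N-:5])c1`, a benzene ring carrying a nitro group and, on another ring carbon, the chain of N3, N4 and N5. N3 is the nitrogen bonded to the ring, N4 carries the formal positive charge, and N5, at the open end of the chain, carries the formal negative charge. On the other side we have `C[C:2]#[C:9]Br`, where C2 bears the methyl group, C9 bears the bromine, and C2-C9 is drawn as a triple bond.

As drawn, from left to right, this step is a 1,3-dipolar cycloaddition of an azide to an alkyne.

The product as drawn, `C[c:2]1[c:9](Br)[n:5][n:4][n:3]1-c1cccc([N+](=O)[O-])c1`, holds a five-membered ring of three nitrogens and two carbons. In it the nitrophenyl ring stays on N3, the methyl group stays on C2 and the bromine stays on C9, while N3 is now bonded to C2 and N5 to C9. N4-N5 is drawn as a double bond in the azide; that connection remains, and so does C2-C9, and both become ring bonds.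

Several things stay open for now. How high is the top of the path? Where along the path does the transition state lie? Do N3-C2 and N5-C9 change together or one after the other? And is there a stop between the two ends, or does the path go through without one?

Before any number goes up, we fix what the numbers mean. Barriers are counted from the complex of the two partners; unless something else is named they are given in electronic energy, in the gas phase, at B3LYP-D3(BJ)/def2-SVP. The bond orders are of Wiberg's kind, in the IAO basis.

Now we walk the path from the reactant end. What we watch throughout are the two gaps between the partners, N3 to C2 and N5 to C9, with the bond order across each. Our opening mark sits near the start of the stretch in which these bonds change. At 2% of the stretch of the path in which the bonds change the electronic energy at B3LYP-D3(BJ)/def2-SVP in the gas phase is 16.9 kcal/mol above the complex of the two partners, with N3-C2 at 2.51 Å (bond order 0.07), N5-C9 at 2.48 Å (0.08).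

Next we go to the top of the climb. How high is it? The calculation finds a barrier of 22.6 kcal/mol in electronic energy above the complex of the two partners at B3LYP-D3(BJ)/def2-SVP in the gas phase. Beside it we write a barrier of 26.6 kcal/mol in electronic energy above the complex of the two partners at ωB97M-V/def2-TZVP//B3LYP-D3(BJ)/def2-SVP in the gas phase. And where does that top lie among the bond changes? The transition state lies at 27% of the stretch of the path in which the bonds change, and judged by how far the bond changes have come, the transition state is early.

Now the question of the two new bonds: how do they stand relative to each other at that top? N5-C9 and N3-C2 are about equally far along at the transition state. And where on the stretch does each of them reach its midway mark? N3-C2 is half changed at 60% of the stretch of the path in which the bonds change, and N5-C9 is half changed at 49% of that stretch.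

What about the stop we asked after? The path runs in one stage.

We move on to a mark past the top, and we read the same two gaps and their bond orders there. At 76% of the stretch of the path in which the bonds change the electronic energy at B3LYP-D3(BJ)/def2-SVP in the gas phase is 15.5 kcal/mol below the complex of the two partners, with N3-C2 at 1.82 Å (bond order 0.82), N5-C9 at 1.47 Å (1.09). The point at 76% of that stretch is not the path's end: its energy stands 49.8 kcal/mol above the minimum at the product end of the path. The calculation gives a reaction energy of -65.3 kcal/mol in electronic energy between the minima at the two ends of the path at B3LYP-D3(BJ)/def2-SVP in the gas phase.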